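`Fc1c(F)c(F)c(-c2cc[c:9]([N:8]=[N+:7]=[N-:2])[n:6]c2)c(F)c1F`

One new bond has to be made in this reaction, N6-N2, and none has to be broken. N6 is the ring nitrogen of a pyridine, and N2 is the terminal nitrogen of an azide group. The reactant is `[N-]=[N+]=Nc1ccc(-c2c(F)c(F)c(F)c(F)c2F)cn1`, which with its reacting atoms labelled reads `Fc1c(F)c(F)c(-c2cc[c:9]([N:8]=[N+:7]=[N-:2])[n:6]c2)c(F)c1F`. Its six-membered pyridine ring carries two substituents. The azide group stands on C9, the ring carbon directly bonded to N6, and runs as a chain from C9 through N8 and N7 to N2. As drawn, N7 bears a positive formal charge and N2 a negative one. The second substituent is a pentafluorophenyl group, a benzene ring with five fluorine atoms, joined by a single bond to the pyridine carbon across the ring from C9. That carbon is separated from N6 by one ring CH unit, so the pentafluorophenyl group sits on neither reacting nitrogen nor on C9.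

When N6-N2 forms, the azide chain folds back onto the ring nitrogen and closes a five-membered ring of C9, N8, N7, N2 and N6. In the same step C9-N8, a single bond as the azide is drawn, gains double-bond character. N7-N2 becomes a bond of the new ring. The product is `Fc1c(F)c(F)c(-c2cc[c:9]3[n:8][n:7][n:2][n:6]3c2)c(F)c1F`, with a tetrazole ring fused to the former pyridine ring, the two rings sharing N6 and C9. It is drawn with no formal charges. N6 now carries three ring bonds, and the pentafluorophenyl group keeps its place on the same carbon of the six-membered ring, still one ring CH unit away from N6.

For this reaction's class there is a card, counted over 53 reactions that we computed ourselves; as drawn, each is an azide-tetrazole ring closure, and each has a path that joins its two ends; all of them start from a 2-azidopyridine with a group at position 5. At ωB97M-V/def2-TZVP//B3LYP-D3(BJ)/def2-SVP in the gas phase, all energies are electronic; a barrier counts from the minimum at the reactant end of the path. The card's barriers have a median of 20.2 kcal/mol; eight of ten lie between 19.9 kcal/mol and 20.5 kcal/mol. How far such an estimate carries, the members show: left out in turn and given the median of the others, they are missed by 0.2 kcal/mol on the mean; for 100% of them the estimate lies within two kcal/mol. For this reaction the estimate, the median of the other members, is 20.2 kcal/mol. Calculated, the barrier is 20.5 kcal/mol. Among the card's barriers this one lies at the upper edge of the span that holds eight of ten. The estimate came out 0.3 kcal/mol too low, a miss about as large as the card's mean error of 0.2 kcal/mol. At the saddle point, for N6-N2 eight of ten of the card's reactions have 1.97 Å to 1.98 Å, the card estimates 1.98 Å, and the calculation gives 1.97 Å. As judged by how far its bonds have changed, the saddle point is early.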